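Let us start with what you can read straight off the drawing of `N[CH:6]([CH:2]=O)[CH:9](O)[OH:7]`. C6 sits in the middle and carries an amino group. On one side of it hangs the aldehyde carbon C2, on the other side C9, which bears two hydroxyl groups; O7 is the oxygen of one of them. The products are `N/[CH:6]=[CH:9]\O` and `O=[CH:2][OH:7]`. What has to happen to the bonds? C2-O7 forms, C6-C2 breaks and C9-O7 breaks, and the bond C9-C6, drawn single in the reactant, rises to a double bond in the amino enol. O7 keeps its hydrogen throughout. The reacting atoms C2, C6, C9 and O7 make a ring of four atoms at the transition state.

What would you expect from these structures alone? A forecaster who saw no number reasoned that the hydroxyl oxygen should attack the aldehyde carbon held close to it by the tether. It expected this new bond to build while C9 would take up cationic character supported by its remaining hydroxyl group. The forecaster thought that the bond from C6 to the aldehyde carbon would weaken only once that addition had gone some way, and it expected the amino group to help the double bond develop. The forecaster pictured an addition phase and then a fragmentation phase over a single saddle, so it expected two stages. The forecaster judged that the saddle should lie midway, since it thought the forming bond would be largely made there while the breaking bonds would be only partly loosened. For the height, it argued that a four-centre shift with charge separation should cost a good deal, and that the amino and hydroxyl groups would relieve part of that cost.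

Now walk along the path. Two conventions before any number. For the energies, the level is B3LYP-D3(BJ)/def2-SVP in the gas phase and the energies are given in electronic energy, unless something else is named; a barrier is counted from the minimum at the reactant end of the path. For the bonds, bond orders are Wiberg bond orders in the IAO basis and charges are IAO charges.

Where do the three bonds around O7 and C2 stand on the way up? Look at the two bonds of O7 and then at the carbon-carbon bond: at 26% of the stretch of the path in which the bonds change the electronic energy at B3LYP-D3(BJ)/def2-SVP in the gas phase is 34.9 kcal/mol above the minimum at the reactant end of the path, with C2-O7 at 1.82 Å (bond order 0.37), C6-C2 at 1.58 Å (0.89), C9-O7 at 1.76 Å (0.64).

Where does the top of the path lie? The calculation places it plainly: the transition state comes at 50% of the stretch of the path in which the bonds change. On that question, the blind forecast that the transition state would be central holds: judged by how far the bond changes have come, the transition state is central.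

How high is it? The calculation gives a 48.4 kcal/mol barrier in electronic energy above the minimum at the reactant end of the path at B3LYP-D3(BJ)/def2-SVP in the gas phase. On the same geometries the second method gives a 52.5 kcal/mol barrier in electronic energy above the minimum at the reactant end of the path at ωB97M-V/def2-TZVP//B3LYP-D3(BJ)/def2-SVP in the gas phase. As for the estimate of the height, the blind forecast of 38.0 kcal/mol for the barrier in electronic energy above the minimum at the reactant end of the path at B3LYP-D3(BJ)/def2-SVP in the gas phase came out 10.4 kcal/mol too low.

Which of the bonds at C2 moves when? Here the calculation follows each bond by the place where its change is midway: C2-O7 is half changed at 42% of the stretch of the path in which the bonds change, and C6-C2 is half changed at 61% of that stretch. On the sequence, the blind forecast that C2-O7 would change before C6-C2 along the path holds: along the path C6-C2 lags behind C2-O7. And the other bond of O7? C9-O7 is half changed at 36% of the stretch of the path in which the bonds change, and along the path C6-C2 lags behind C9-O7. So C9-O7, which the forecaster expected to be only partly loosened at the saddle, breaks earlier than forecast, reaching its midpoint slightly before C2-O7 does.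

Do these offsets split the path into separate phases? On the shape of the path, the blind forecast that the path would run in two stages does not hold: along the path the bonds change in one stage.

Last, look at the far end, where the two fragments have to be recognisable as the amino enol and formic acid: at 99% of the stretch of the path in which the bonds change the electronic energy at B3LYP-D3(BJ)/def2-SVP in the gas phase is 14.1 kcal/mol above the minimum at the reactant end of the path, with C2-O7 at 1.34 Å (bond order 1.09), C6-C2 at 2.48 Å (0.05), C9-O7 at 2.68 Å (0.00).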